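`CSc1c[c:7]([O:3][CH2:11][CH:8]=[CH2:4])[cH:6][cH:10][cH:2]1`

You have an aryl ether here, with an allyl group on O3 and a methylthio group on the benzene ring: `CSc1c[c:7]([O:3][CH2:11][CH:8]=[CH2:4])[cH:6][cH:10][cH:2]1>>CSC1=C[C:7](=[O:3])[C@@H:6]([CH2:4][CH:8]=[CH2:11])[CH:10]=[CH:2]1`. As drawn, from left to right, this step is a Claisen-type [3,3]-sigmatropic rearrangement of an allyl vinyl or allyl aryl ether, sulfide or amine. What sits at the reacting atoms? O3 is bonded to the ring carbon C7 and to the methylene carbon C11. C11 carries C8, and C8 is double-bonded to C4, the methylene end of the chain. C6, a ring carbon next to C7, bears a hydrogen and has C10 as its other neighbour. On the other side of C7, one unlabelled ring carbon separates it from the sulfur-bearing carbon. Which bonds change? C6-C4 forms and O3-C11 breaks. At the saddle point, C6, C7, O3, C11, C8 and C4 form a ring of six atoms in a chair shape. C7-O3 rises to a double bond, C11-C8 rises to a double bond, and C8-C4 drops to a single bond. In the ring, C6-C7 and C6-C10 each drop to a single bond, and C10-C2 rises to a double bond. And the product? It is a cyclohexadienone with O3 as its carbonyl oxygen. C6 is a stereocentre there, holding a hydrogen and the allyl group, now bonded through C4 and ending in the methylene carbon C11. Every barrier here is an electronic energy at B3LYP-D3(BJ)/def2-SVP; no structure was relaxed in a solvent model: each such model acts on the gas-phase geometries as they are; each barrier stands above the reactant at its lowest located minimum. For this step the calculation gives a barrier of 33.1 kcal/mol in the gas phase and of 31.6 kcal/mol in a conductor-like polarizable continuum model of acetonitrile; the shift with the change of medium is -1.5 kcal/mol. With 2,229 steps of this class counted, the median of the shifts is -1.2 kcal/mol, and -2.1 kcal/mol to -0.2 kcal/mol is the span of eight in ten; this step belongs to those counted and lies within that span. When a further step of the class is taken up, take 1.2 kcal/mol off its barrier in the gas phase to estimate the one in the conductor-like model of acetonitrile, the margin being 1.0 kcal/mol, the span's greatest distance from the median; the margin takes up the spread of the shift: how near a continuum model comes to a real solvent is another matter; with 1.0 kcal/mol of margin on 1.2 kcal/mol, eight cases of ten share the sign of the shift, while its size runs from -2.1 kcal/mol to -0.2 kcal/mol. Worked through for this step, 33.1 kcal/mol less 1.2 kcal/mol equals 31.9 kcal/mol; the barrier computed in the conductor-like model of acetonitrile is 31.6 kcal/mol, and that leaves 0.3 kcal/mol, inside the margin; with nothing taken off the gap would be 1.5 kcal/mol.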